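Student: How do I get from these two drawings to the saddle point and its barrier?

Here is the problem in full. The reaction is `[H]/N=[C:6](/C)[CH:1]=C.N[NH:4]N>>[H]/N=[C:6](/C)[N:4](N)N.C=[CH2:1]`. Find the barrier, and the lengths of the four changing bonds at the transition state. The saddle point and the energies are the RGD1 data set's: electronic energies at B3LYP-D3/TZVP in the gas phase, each side as the set optimised it, each molecule on its own. The set assigned the saddle point to this reaction with a trained classifier and reports no path followed from it at a DFT level. Bond orders (Wiberg, IAO basis) and IAO charges are ours, at B3LYP-D3(BJ)/def2-SVP on the set's geometries.

Read the structures before anything else. In `[H]/N=[C:6](/C)[CH:1]=C` the imine carbon C6 carries a methyl group and a vinyl group, attached through C1. In `N[NH:4]N` the middle nitrogen N4 carries H4 and two amino groups. In the products C6 holds N4 in place of the vinyl group, and C1 holds the former H4, which gives ethene. So the bookkeeping is this: C6-N4 forms and C1-H4 forms, while C6-C1 breaks and N4-H4 breaks.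

What kind of transition state does that ask for? The reacting atoms C6, N4, H4 and C1 form a ring of four atoms.

How long are the four bonds in that ring? The optimised saddle point has 1.74 Å for C1-H4 and 1.62 Å for C6-N4 and 1.10 Å for N4-H4 and 2.26 Å for C6-C1 at the transition state.

How does the exchange at carbon stand against the hydrogen shift? In terms of bond order, C6-N4 has made 66% of its change in bond order, and C6-C1 has made 72% of its change in bond order. For the two bonds to H4, C1-H4 has made 21% of its change in bond order, and N4-H4 has made 30% of its change in bond order. Comparing the two forming bonds, C6-N4 is further along than C1-H4 at the transition state. Comparing the two breaking bonds, C6-C1 is further along than N4-H4 at the transition state.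

Where does the saddle point sit overall? Here on average the four forming and breaking bonds stand at 47% of their change in bond order at the transition state, and the transition state is central.

How high is it? The calculation gives a 73.8 kcal/mol barrier above the separate reactants. How do the two sides compare in energy? The computed balance is a -1.6 kcal/mol reaction energy. For the way back there is a reverse barrier above the separate products that comes to 75.4 kcal/mol.

The answer: a barrier of 73.8 kcal/mol above the separate reactants at B3LYP-D3/TZVP; C1-H4 at 1.74 Å and C6-N4 at 1.62 Å and N4-H4 at 1.10 Å and C6-C1 at 2.26 Å at the transition state.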